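Two new bonds have to be made in `Br[C:1]([CH:8]=[CH2:4])=[CH2:9].COC(=O)OC[CH:5]=[O:2]>>COC(=O)OC[C@@H:5]1[CH2:9][C:1](Br)=[CH:8][CH2:4][O:2]1`: C9-C5 and C4-O2. C9 and C4 are the two ends of the diene, and C5 and O2 are the two atoms of the carbonyl group. C9-C1, C8-C4 and C5-O2 each drop to a single bond, while C1-C8 rises to a double bond. The bromine atom remains on C1, and the product `COC(=O)OC[C@@H:5]1[CH2:9][C:1](Br)=[CH:8][CH2:4][O:2]1` carries a ring of six atoms that contains O2.

As drawn, from left to right, this step is a hetero-Diels-Alder reaction of a diene with a heterodienophile.

At the transition state the reacting atoms form a ring of six atoms, and its shape is endo. How high is the climb to this saddle point, and how many different numbers can that one structure carry?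

We take the setting, unless another is named: electronic energy, ωB97M-V/def2-TZVP//B3LYP-D3(BJ)/def2-SVP, the gas phase, with a barrier measured from the separated molecules. On that footing the calculation gives a barrier of 22.3 kcal/mol in electronic energy above the separated molecules at ωB97M-V/def2-TZVP//B3LYP-D3(BJ)/def2-SVP in the gas phase.

What happens to this number when the bare electronic energy gives way to other kinds of energy? Zero-point energy is the vibrational energy that a molecule retains even at the lowest point of its potential curve. Including it yields a barrier of 24.3 kcal/mol in electronic energy with zero-point energy above the separated molecules at ωB97M-V/def2-TZVP//B3LYP-D3(BJ)/def2-SVP in the gas phase. Next comes a barrier of 23.5 kcal/mol in enthalpy above the separated molecules at ωB97M-V/def2-TZVP//B3LYP-D3(BJ)/def2-SVP in the gas phase. The move to free energy brings a barrier of 37.3 kcal/mol in free energy (harmonic, 1 atm) above the separated molecules at ωB97M-V/def2-TZVP//B3LYP-D3(BJ)/def2-SVP in the gas phase. The treatment of the low modes is the next choice, and it leads to a barrier of 38.5 kcal/mol in free energy (low modes after Grimme, 1 atm) above the separated molecules at ωB97M-V/def2-TZVP//B3LYP-D3(BJ)/def2-SVP in the gas phase. The standard state remains, and the two values for it are a barrier of 35.4 kcal/mol in free energy (harmonic, 1 M) above the separated molecules at ωB97M-V/def2-TZVP//B3LYP-D3(BJ)/def2-SVP in the gas phase and a barrier of 36.6 kcal/mol in free energy (low modes after Grimme, 1 M) above the separated molecules at ωB97M-V/def2-TZVP//B3LYP-D3(BJ)/def2-SVP in the gas phase.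

Do the same geometries return the same barrier at other levels? Side by side, keeping the structures of the saddle point and of the minima on both sides as B3LYP-D3(BJ)/def2-SVP gave them, the barrier in electronic energy above the separated molecules in the gas phase is 16.5 kcal/mol at B3LYP-D3(BJ)/def2-SVP, 23.7 kcal/mol at B3LYP/6-31G(d), 22.3 kcal/mol at M06-2X/def2-TZVP and 22.3 kcal/mol at ωB97M-V/def2-TZVP. Taking the level that supplied the geometries as the reference, from B3LYP-D3(BJ)/def2-SVP to B3LYP/6-31G(d)//B3LYP-D3(BJ)/def2-SVP the barrier, counted from the separated molecules, rises by 7.2 kcal/mol; both barriers are in electronic energy in the gas phase. In the same comparison, from B3LYP-D3(BJ)/def2-SVP to M06-2X/def2-TZVP//B3LYP-D3(BJ)/def2-SVP the barrier, counted from the separated molecules, rises by 5.8 kcal/mol; both barriers are in electronic energy in the gas phase.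

What does a surrounding continuum do to the count? Computed for one such medium, at B3LYP-D3(BJ)/def2-SVP, in electronic energy, a conductor-like polarizable continuum model of acetonitrile in place of the gas phase raises the barrier, counted from the separated molecules, by 2.0 kcal/mol. Alongside it, at B3LYP-D3(BJ)/def2-SVP, in electronic energy, the SMD (solvation model based on density) continuum model of acetonitrile in place of the gas phase raises the barrier, counted from the separated molecules, by 2.0 kcal/mol. Turning to a different medium, at B3LYP-D3(BJ)/def2-SVP, in electronic energy, the SMD (solvation model based on density) continuum model of toluene in place of the gas phase raises the barrier, counted from the separated molecules, by 1.1 kcal/mol.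

Where does the path end?

The step shows a -24.9 kcal/mol reaction energy in electronic energy between the minima at the two ends of the path at B3LYP-D3(BJ)/def2-SVP in the gas phase.

The path shows a -25.8 kcal/mol reaction energy in electronic energy between the minima at the two ends of the path at ωB97M-V/def2-TZVP//B3LYP-D3(BJ)/def2-SVP in the gas phase.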